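`C/[N:5]=[N+:3](\C)[N-:7]C(=O)C(F)(F)F.C[C:6]#[C:2]C(F)(F)F>>C[N:5]1[N:3](C)[N:7](C(=O)C(F)(F)F)[C:2](C(F)(F)F)=[C:6]1C`

`CC(=O)[N-:7]/[N+:3](C)=[N:5]/C.C[C:6]#[C:2]C(F)(F)F>>CC(=O)[N:7]1[N:3](C)[N:5](C)[C:6](C)=[C:2]1C(F)(F)F`

The two reactions shown share their class: either one, taken from left to right as drawn, is a 1,3-dipolar cycloaddition of an azimine to an alkyne.

The one change between the two structures is the group on N7: the trifluoroacetyl member carries a trifluoroacetyl group there, and the acetyl member carries an acetyl group. Three fluorine atoms in the trifluoroacetyl member stand where the acetyl member has three hydrogen atoms.

The left-hand side of each reaction holds two separate molecules. One is an azimine, a chain of three nitrogen atoms, N5, N3 and N7, with a methyl group on N5 and another on N3. A double bond joins N5 and N3, N3 bears a formal plus charge, and N7 bears a formal minus charge. The other molecule is an alkyne, with a methyl group on C6, a trifluoromethyl group on C2 and a triple bond between those two carbons.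

The right-hand side of each reaction holds one molecule with a ring of five atoms: N5, N3, N7, C2 and C6. Two bonds are new there, N5-C6 and N7-C2, and the formal charges are gone. N5-N3 is a single bond on this side, and C6-C2 is a double bond.

On the left-hand side, the varied group is bonded directly to N7, an atom that takes one of the new bonds. On the right-hand side, it stands on N7 as a substituent of the ring, with N3 and C2 as the ring neighbours of N7. The fluorine or hydrogen atoms that tell the members apart sit on the second carbon out from N7.

Neither the kind of energy nor the level changes: each number is an electronic reaction energy at B3LYP-D3(BJ)/def2-SVP; the structures of reactants and products were optimised once, in the gas phase, and both media use them; reaction energies are ranked with their signs, the more negative being the lower, and not ranked at 1.0 kcal/mol or less apart; a reaction energy is, for both members, the difference between the separate, relaxed molecules of the two sides, left-hand side subtracted from right-hand side.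

Taken in the gas phase, the reaction energy is -64.6 kcal/mol in the trifluoroacetyl member's case and -63.6 kcal/mol in the acetyl member's: a difference of 1.0 kcal/mol, too close to call.

In a conductor-like polarizable continuum model of acetonitrile the trifluoroacetyl member shows a reaction energy of -56.6 kcal/mol, the acetyl member one of -58.0 kcal/mol: the acetyl member is lower in reaction energy by 1.4 kcal/mol.

The acetyl member's reaction energy less the trifluoroacetyl member's equals the energy of an exchange on paper, in which the acetyl member's reaction runs forwards and the trifluoroacetyl member's backwards.

On going from the gas phase to the conductor-like model of acetonitrile the reaction energy of the trifluoroacetyl member shifts by +8.0 kcal/mol, the one of the acetyl member by +5.6 kcal/mol; with its sign, the difference is +1.0 kcal/mol before and -1.4 kcal/mol after the change, 2.4 kcal/mol apart.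

Within the class (570 counted pairs from 377 reactions), signs aside, the median is 6.7 kcal/mol for a reaction energy's shift and 1.4 kcal/mol for a difference's change, and 3.1 kcal/mol bounds the change in eight pairs out of ten; a lower member is named in the gas phase in 447 pairs; in the conductor-like model of acetonitrile that member stays lower in 399, gives way in 4, and the call is too close in 44; the pairs counted for the class include this pair.

Looking ahead to the next pair of this class, carry the difference in the gas phase over unchanged; eight times out of ten the difference in the conductor-like model of acetonitrile lies within 3.1 kcal/mol of that; the lower member stays the lower in 399 of 447 pairs that can be ranked; one reaction energy alone shifts by 6.7 kcal/mol in the median, at least double the 1.4 kcal/mol of a difference; what is measured is the change of medium, not the error of the continuum model.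

Carried over unchanged, this pair's difference would be off by 2.4 kcal/mol, within the 3.1 kcal/mol allowed; the call is too close in the gas phase; in the conductor-like model of acetonitrile the lower reaction energy belongs to the acetyl member.

How often such an estimate holds was counted on some computed cases of the class; for further cases it may hold less often.

The gas-phase reaction energies are better taken from ωB97M-V/def2-TZVP, which on the same geometries gives -62.0 kcal/mol for the trifluoroacetyl member and -61.4 kcal/mol for the acetyl member.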